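How high is the barrier between this radical and its ring?

`CN(C)c1ccc(C)c(N(C[CH:8]=[CH2:5])C(COc2ccc(Cl)cc2)=O)[c:3]1>>Cc1c2N(C[CH:8][CH2:5][c:3]2c(cc1)N(C)C)C(=O)COc1ccc(cc1)Cl`

Notes to self, reading the drawing slowly. In the reactant, C3 is the aryl carbon with the open valence. One ring neighbour of C3 carries the dimethylamino group, and the other carries the amide nitrogen. That nitrogen also holds the acyl chain with the chlorophenoxy group, plus the allyl group, whose double bond joins C8 and C5. C5 is the terminal methylene carbon, and C8 is the inner alkene carbon.

In kind, the step is a six-membered ring closure by an aryl radical on an allyl group.

What has to change? One bond forms, C5-C3, and no bond breaks. C5-C8 falls to a single bond. In the product the open valence sits on C8, and the new ring has six atoms, the amide nitrogen among them. The dimethylamino group and the methyl group stay on the aryl ring as drawn.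

Open questions: how close are C5 and C3 in the transition state? And how does C5-C8 look there, set beside the two minima?

The optimised transition state has C5-C3 at 2.28 Å in the transition state, alongside C5-C8 measuring 1.35 Å in the transition state. For comparison, the reactant has a C5-C8 distance of 1.32 Å at the path's reactant end. The product has C5-C3 of length 1.51 Å at the product end and C5-C8 measuring 1.49 Å in the path's last minimum.

Now the energies, the question from the top. Convention for these notes: the scale is gas-phase free energy (298 K, 1 atm, low modes after Grimme), from the reactant-side minimum. Both geometries and energies were computed with a neural network potential named OrbMol v2. For this ring closure the calculation finds a barrier of 9.0 kcal/mol. And where does the step finish? The computed answer is a reaction energy of -34.8 kcal/mol, between the minima at either end. The path was followed from one initial conformer. The potential aims to copy ωB97M-V in def2-TZVPD.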